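`C=CC[N+:8](=[CH2:1])[O-:5].CC[C:7]#[CH:4]`

I start with the ring. Five atoms carry all the change: C1, N8, O5, C7 and C4. Three of them come from one molecule, `C=CC[N+:8](=[CH2:1])[O-:5]`. There N8 holds a formal positive charge, O5 a formal negative charge, and C1 is the methylene end, doubly bonded to N8. An allyl group hangs on N8 and is left as it is. The other two atoms come from `CC[C:7]#[CH:4]`. C4 is the end of the triple bond that bears a hydrogen. C7 is the inner end, with the ethyl group on it.

Now the product, `C=CC[N:8]1[CH2:1][CH:4]=[C:7](CC)[O:5]1`. I read it atom by atom. C1 is joined to C4. O5 is joined to C7. So two bonds form: C1-C4 forms and O5-C7 forms. The ring as drawn has five members and contains one double bond. C1-N8 drops to a single bond. C4-C7 goes from triple to double in the drawing. The formal charges on N8 and O5 are gone. That is the full bookkeeping.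

What is open? Where on the path does the transition state lie? How long are the two new bonds there? How high is the climb? Does the path run in one go, or does it stop on the way? And where does it end in energy?

I fix my terms. For the bonds, by bond order is meant the Wiberg bond order in the IAO basis. For the energies, what follows is electronic energy at B3LYP-D3(BJ)/def2-SVP in the gas phase wherever nothing else is named, with each barrier counted from the complex of the two partners.

I take the form of the path as my starting question. In the calculation, the path runs in one stage. That leaves one saddle point to locate.

I go to the top of the path and look at the two gaps, the one between C1 and C4 and the one between O5 and C7. In the optimised path, at 39% of the stretch of the path in which the bonds change the electronic energy at B3LYP-D3(BJ)/def2-SVP in the gas phase is 14.3 kcal/mol above the complex of the two partners, with C1-C4 at 2.19 Å (bond order 0.34), O5-C7 at 2.19 Å (0.27). As for its place, judged by how far the bond changes have come, the transition state is early.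

That top is the barrier. Counted in the way I fixed, the climb is a barrier in electronic energy above the complex of the two partners at B3LYP-D3(BJ)/def2-SVP in the gas phase that comes to 14.3 kcal/mol. A second energy on the same geometry yields a barrier in electronic energy above the complex of the two partners at ωB97M-V/def2-TZVP//B3LYP-D3(BJ)/def2-SVP in the gas phase that comes to 16.7 kcal/mol.

Next I ask where each new bond reaches its midpoint of change. For the carbon-carbon bond, C1-C4 is half changed at 49% of the stretch of the path in which the bonds change. For the carbon-oxygen bond, O5-C7 is half changed at 59% of that stretch.

What remains is the product end. There I look at the same two distances, now inside a closed ring, and at the energy against my zero. I commit to this as the final check: at 100% of the stretch of the path in which the bonds change the electronic energy at B3LYP-D3(BJ)/def2-SVP in the gas phase is 35.1 kcal/mol below the complex of the two partners, with C1-C4 at 1.54 Å (bond order 0.99), O5-C7 at 1.46 Å (0.96).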